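`C[C@H]1[C@H]([N+](=O)[O-])[C@@:3]2(C)[N:8]=[N:2][C@@H:5]1[N:6]=[N:7]2`

Bridgehead carbon C3 carries a methyl group, and its ring neighbour carries the nitro group. Bridgehead carbon C5 carries a hydrogen atom, and its ring neighbour carries the second methyl group. These two neighbours are bonded to each other, which gives a two-carbon bridge between C3 and C5. Two further bridges span the same pair of carbons: N8 and N2 are joined by a double bond, and so are N6 and N7. N8 and N7 are bonded to C3, while N2 and N6 are bonded to C5. Any two of the three bridges close a six-membered ring. The step as drawn is `C[C@H]1[C@H]([N+](=O)[O-])[C@@:3]2(C)[N:8]=[N:2][C@@H:5]1[N:6]=[N:7]2>>C[C@H]1[C@H]([N+](=O)[O-])[C:3](C)=[N:8][N:2]=[CH:5]1.[N:6]#[N:7]`. Reading the two sides against each other, C3-N7 breaks and N6-C5 breaks, so N6 and N7 leave as one molecule. N7-N6 rises to a triple bond. C3-N8 rises to a double bond, C5-N2 rises to a double bond, and N2-N8 drops to a single bond. No bond joins two atoms that were apart in the reactant. What remains is a six-membered ring with the nitro group and a methyl group on neighbouring carbons. As drawn, from left to right, this step is a retro-Diels-Alder loss of dinitrogen from the bicyclic adduct of an azine and an alkene.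

The saddle point of this step and the minima on both sides were optimised at B3LYP-D3(BJ)/def2-SVP in the gas phase. The other levels are single points on those optimised structures. How high is the barrier at the level of the optimisation? How far does the number differ at each single point? Unless something else is named, an energy here is an electronic energy at B3LYP-D3(BJ)/def2-SVP in the gas phase, and a barrier is counted from the reactant at its lowest located minimum.

Two of the single points share a basis set and differ by the dispersion term, and the third has a basis set of its own. For a start, going from B3LYP-D3(BJ)/def2-SVP to B3LYP/6-31G(d)//B3LYP-D3(BJ)/def2-SVP, in electronic energy in the gas phase, moves the barrier, counted from the reactant at its lowest located minimum, by 0.4 kcal/mol, which counts as about the same. Next, going from B3LYP-D3(BJ)/def2-SVP to B3LYP-D3(BJ)/6-31G(d)//B3LYP-D3(BJ)/def2-SVP, in electronic energy in the gas phase, moves the barrier, counted from the reactant at its lowest located minimum, by 0.1 kcal/mol, which counts as about the same. For the third single point, going from B3LYP-D3(BJ)/def2-SVP to B3LYP-D3(BJ)/def2-TZVP//B3LYP-D3(BJ)/def2-SVP, in electronic energy in the gas phase, lowers the barrier, counted from the reactant at its lowest located minimum, by 1.2 kcal/mol. Now the barriers themselves, in the same order of levels, with the level of the optimisation at their head. The barrier in electronic energy above the reactant at its lowest located minimum in the gas phase, always with the saddle point and the minima on both sides as optimised at B3LYP-D3(BJ)/def2-SVP, comes to 8.7 kcal/mol at B3LYP-D3(BJ)/def2-SVP, 8.4 kcal/mol at B3LYP/6-31G(d), 8.7 kcal/mol at B3LYP-D3(BJ)/6-31G(d) and 7.6 kcal/mol at B3LYP-D3(BJ)/def2-TZVP.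

What is the energy of the whole step, from the bicycle to the six-membered ring and dinitrogen? The calculation has a reaction energy in electronic energy between the separate, relaxed molecules of the two sides at B3LYP-D3(BJ)/def2-SVP in the gas phase that comes to -34.3 kcal/mol. Next in the order comes a reaction energy in electronic energy between the separate, relaxed molecules of the two sides at B3LYP/6-31G(d)//B3LYP-D3(BJ)/def2-SVP in the gas phase that comes to -38.0 kcal/mol. Then comes a reaction energy in electronic energy between the separate, relaxed molecules of the two sides at B3LYP-D3(BJ)/6-31G(d)//B3LYP-D3(BJ)/def2-SVP in the gas phase that comes to -32.5 kcal/mol. The remaining single point carries a reaction energy in electronic energy between the separate, relaxed molecules of the two sides at B3LYP-D3(BJ)/def2-TZVP//B3LYP-D3(BJ)/def2-SVP in the gas phase that comes to -39.8 kcal/mol.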